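Start with what each molecule carries in `C[CH2:9][OH:7].CC(C)[N:1]=[CH2:4]>>C[CH:9]=[O:7].CC(C)[NH:1][CH3:4]`. On the left, C9 holds a methyl group, the hydroxyl oxygen O7 and the hydrogen H9, and H7 sits on O7. The imine partner has an isopropyl group on N1, while C4 is a bare methylene end. On the right stand the carbonyl compound `CC=O` and the amine `CNC(C)C`.

As drawn, from left to right, this step is an uncatalysed transfer of two hydrogens from an alcohol to an imine.

Two bonds form, H9-C4 and H7-N1, and two break, H9-C9 and O7-H7. C9-O7 rises to a double bond, and C4-N1 drops to a single bond.

The forecaster reasoned that two strong bonds must stretch at once in this transfer. It expected that stretching to set the height of the barrier. The forecaster reasoned that oxidising the alcohol costs energy. It expected the reduction of the carbon-nitrogen double bond to release more, so the overall balance should run downhill.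

What follows is electronic energy at ωB97M-V/def2-TZVP on geometries from B3LYP-D3(BJ)/def2-SVP in the gas phase, with each barrier counted from the separated molecules, wherever nothing else is named.

The calculation arrives at a barrier that comes to 28.7 kcal/mol in electronic energy above the separated molecules at ωB97M-V/def2-TZVP//B3LYP-D3(BJ)/def2-SVP in the gas phase. As for the height of that climb, the blind forecast of 38.0 kcal/mol for the barrier in electronic energy above the separated molecules at ωB97M-V/def2-TZVP//B3LYP-D3(BJ)/def2-SVP in the gas phase proved 9.3 kcal/mol too high.

Zero-point energy is the first correction, and with it the step shows a barrier that comes to 27.0 kcal/mol in electronic energy with zero-point energy above the separated molecules at ωB97M-V/def2-TZVP//B3LYP-D3(BJ)/def2-SVP in the gas phase.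

The enthalpy of activation is the heat that must go in, at constant pressure, to take the starting molecules to the saddle point, with vibrations and thermal motion included.

For enthalpy, the step has a barrier that comes to 26.1 kcal/mol in enthalpy above the separated molecules at ωB97M-V/def2-TZVP//B3LYP-D3(BJ)/def2-SVP in the gas phase.

Free energy comes next, and the saddle point stands at a barrier that comes to 39.3 kcal/mol in free energy (harmonic, 1 atm) above the separated molecules at ωB97M-V/def2-TZVP//B3LYP-D3(BJ)/def2-SVP in the gas phase.

Treating the low modes after Grimme brings a barrier that comes to 39.8 kcal/mol in free energy (low modes after Grimme, 1 atm) above the separated molecules at ωB97M-V/def2-TZVP//B3LYP-D3(BJ)/def2-SVP in the gas phase.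

A change of standard state gives a barrier that comes to 37.4 kcal/mol in free energy (harmonic, 1 M) above the separated molecules at ωB97M-V/def2-TZVP//B3LYP-D3(BJ)/def2-SVP in the gas phase.

With the Grimme treatment, the same change gives a barrier that comes to 37.9 kcal/mol in free energy (low modes after Grimme, 1 M) above the separated molecules at ωB97M-V/def2-TZVP//B3LYP-D3(BJ)/def2-SVP in the gas phase.

Now to where the step leads.

The two sides show a -7.8 kcal/mol reaction energy in electronic energy between the separate, relaxed molecules of the two sides at ωB97M-V/def2-TZVP//B3LYP-D3(BJ)/def2-SVP in the gas phase.

The blind forecast of -7.0 kcal/mol for the reaction energy in electronic energy between the separate, relaxed molecules of the two sides at ωB97M-V/def2-TZVP//B3LYP-D3(BJ)/def2-SVP in the gas phase proved 0.8 kcal/mol too high, which counts as a hit.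

The path closes with a -1.9 kcal/mol reaction energy in electronic energy between the minima at the two ends of the path at B3LYP-D3(BJ)/def2-SVP in the gas phase.

The same minima give a -2.2 kcal/mol reaction energy in electronic energy between the minima at the two ends of the path at ωB97M-V/def2-TZVP//B3LYP-D3(BJ)/def2-SVP in the gas phase.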